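`C[B:4](C)[C@H:1]1[CH:6]=[CH:8][CH:5]=[C:2]1C1CC1>>C[B:4](C)[C@@H:6]1[CH:1]=[C:2](C2CC2)[CH:5]=[CH:8]1`

`C[B:4](C)[C@H:1]1[CH:6]=[CH:8][CH:5]=[C:2]1c1ccccc1F>>C[B:4](C)[C@@H:6]1[CH:1]=[C:2](c2ccccc2F)[CH:5]=[CH:8]1`

The two reactions drawn here belong to one class: read from left to right, each is a [1,5]-sigmatropic shift of a boryl group around a cyclopentadiene ring.

One group differs between the two drawings, the one on C2: a cyclopropyl ring in the cyclopropyl member, a 2-fluorophenyl ring in the 2-fluorophenyl member, with fluorine on the ortho carbon of the aryl ring. Everything else is shared, so one set of labels serves both reactions. Each reactant is a ring of five carbons bearing a dimethylboryl group. C1 is the one saturated ring carbon; it holds a hydrogen and the boron, B4, which carries the two methyl groups. The ring runs C1, C6, C8, C5, C2 and back to C1, with C6-C8 and C5-C2 drawn as double bonds. In both members the B4-C1 bond breaks and the B4-C6 bond forms in the same step. C6 and C1 are ring neighbours, so boron passes to the adjacent carbon. C1-C2 rises to a double bond, C8-C5 rises to a double bond, C6-C8 drops to a single bond and C5-C2 drops to a single bond. The varied group stays on C2, which stands next to C1, whose bond to boron breaks. C2 itself has no bond to boron at either end. Each product is again a dimethylboryl cyclopentadiene, now with C6 as the saturated carbon, holding hydrogen and boron. In the product, C1 lies between C6 and C2.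

All barriers here are electronic energies in the gas phase; at 1.0 kcal/mol or less a gap counts as too close to call; both members' barriers are counted from the reactant at its lowest located minimum; each structure is the one optimised at B3LYP-D3(BJ)/def2-SVP, whatever the level of its energy.

At B3LYP-D3(BJ)/def2-SVP the barrier is 3.6 kcal/mol for the cyclopropyl member and 6.0 kcal/mol for the 2-fluorophenyl member; between the two lies a gap of 2.4 kcal/mol, the cyclopropyl member being the lower.

For the cyclopropyl member the barrier at B3LYP-D3(BJ)/def2-TZVP is 4.3 kcal/mol, for the 2-fluorophenyl member it is 6.3 kcal/mol; between the two lies a gap of 2.0 kcal/mol, the cyclopropyl member being the lower.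

With the change of level the cyclopropyl member's barrier moves by +0.7 kcal/mol and the 2-fluorophenyl member's by +0.3 kcal/mol; with its sign, as the 2-fluorophenyl member's barrier less the cyclopropyl member's, the gap reads +2.4 kcal/mol and then +2.0 kcal/mol: a move of 0.4 kcal/mol.

Over 71 counted pairs, made of 53 reactions of this class, the median size of a barrier's move is 0.8 kcal/mol, that of a gap's move 0.2 kcal/mol; 0.5 kcal/mol or less is the move of eight gaps in ten; where the gap is called at B3LYP-D3(BJ)/def2-SVP, in 45 pairs, the order holds at B3LYP-D3(BJ)/def2-TZVP in 38, turns in none and is too close to call in 7; the count takes in this pair too.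

Turning to a further pair of the class, the gap at B3LYP-D3(BJ)/def2-SVP stands for the gap at B3LYP-D3(BJ)/def2-TZVP, give or take 0.5 kcal/mol in eight cases of ten; a barrier by itself moves by 0.8 kcal/mol in the median, at least twice as far as a gap (0.2 kcal/mol); these numbers leave aside how near either level comes to the truth.

This pair's gap moves by 0.4 kcal/mol, within the allowance of 0.5 kcal/mol; the order of the two holds, with the cyclopropyl member the lower at B3LYP-D3(BJ)/def2-SVP as at B3LYP-D3(BJ)/def2-TZVP.

How often such an estimate holds was counted on some computed cases of the class; for further cases it may hold less often.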